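`C/[C:6](=[CH:9]/[C:7](C(F)(F)F)=[O:3])[O:5][C:4](=O)c1ccccc1F>>C[C:6](/[CH:9]=[C:7](/C(F)(F)F)[O:3][C:4](=O)c1ccccc1F)=[O:5]`

`C/[C:6](=[CH:9]/[C:7](C(F)(F)F)=[O:3])[O:5][C:4](=O)CC#N>>C[C:6](/[CH:9]=[C:7](/C(F)(F)F)[O:3][C:4](=O)CC#N)=[O:5]`

Read from left to right, both reactions drawn here are of one class: each is a 1,5-shift of an acyl group between the two oxygens of an enol ester of a 1,3-dicarbonyl compound.

Both reactants share one skeleton. A methyl group sits on C6, and C6 is joined by a double bond to C9, which bears one hydrogen. C9 is joined to the carbonyl carbon C7, which carries a trifluoromethyl group and the carbonyl oxygen O3. The enol oxygen O5 on C6 links this chain to the acyl carbon C4, and C4 has a carbonyl oxygen of its own that is not among the reacting atoms. In both reactions the new bond O3-C4 forms and the bond O5-C4 breaks, so the acyl group passes from one oxygen of the chain to the other. Along with this transfer, O3-C7 drops to a single bond, C7-C9 rises to a double bond, C9-C6 drops to a single bond, and C6-O5 rises to a double bond. The one group that differs stands on C4, the atom that gains one bond and loses another. In the 2-fluorophenyl member it is a benzene ring attached through a carbon whose ring neighbour bears fluorine; in the cyanomethyl member it is a methylene carbon bearing a cyano group. Each product is again an enol ester: O3 now carries the acyl group, C7 keeps the trifluoromethyl group, and C6 with O5 and its methyl group forms a methyl ketone.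

Gaps of 1.0 kcal/mol or less are left uncalled; each structure is the one optimised at B3LYP-D3(BJ)/def2-SVP, whatever the level of its energy; the two barriers have one kind of zero: the reactant at its lowest located minimum; the numbers compared are electronic energies in the gas phase. At M06-2X/def2-TZVP, the 2-fluorophenyl member has a barrier of 18.7 kcal/mol and the cyanomethyl member one of 16.6 kcal/mol, a gap of 2.1 kcal/mol with the cyanomethyl member as the lower. At ωB97M-V/def2-TZVP the barrier is 16.2 kcal/mol for the 2-fluorophenyl member and 14.3 kcal/mol for the cyanomethyl member; between the two lies a gap of 1.9 kcal/mol, the cyanomethyl member being the lower. From M06-2X/def2-TZVP to ωB97M-V/def2-TZVP the 2-fluorophenyl member's barrier moves by -2.5 kcal/mol and the cyanomethyl member's by -2.3 kcal/mol: the gap (the cyanomethyl member's barrier less the 2-fluorophenyl member's) goes from -2.1 kcal/mol to -1.9 kcal/mol and so moves by 0.2 kcal/mol. For the 311 pairs counted in this class, which 235 reactions make up, 2.3 kcal/mol is the median size of a barrier's move and 0.2 kcal/mol that of a gap's; eight of ten gaps move by 0.4 kcal/mol or less; among the 170 pairs with a called gap at M06-2X/def2-TZVP the order is the same at ωB97M-V/def2-TZVP for 158, the other way round for none and too close to call for 12; this pair is one of those counted. With a further pair of the class in view, the gap at ωB97M-V/def2-TZVP is usually found within 0.4 kcal/mol of the gap at M06-2X/def2-TZVP; a single barrier is another matter: its median move, 2.3 kcal/mol, is at least twice the gap's, 0.2 kcal/mol; these numbers leave aside how near either level comes to the truth. For this pair the gap's move is 0.2 kcal/mol: within the 0.4 kcal/mol of eight in ten; the cyanomethyl member has the lower barrier at M06-2X/def2-TZVP and at ωB97M-V/def2-TZVP alike: the order holds.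

How often such an estimate holds was counted on some computed cases of the class; for further cases it may hold less often.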